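The starting structure, `C[CH:7](C)[C:9](=O)/[CH:8]=[CH:1]/N`, is an open chain without a stereocentre. C9 is a carbonyl carbon. On one side it carries C7, the central carbon of an isopropyl group with two methyl groups on it. On the other side it is joined to C8, and C8 is joined by a double bond to C1. C1 bears an amino group and a hydrogen atom, and the amino group and the carbonyl group stand on opposite sides of that double bond. The chain C7, C9, C8, C1 holds all four reacting atoms.

Both paths change this chain in the same way. C7-C9 breaks. C7-C1 forms. The isopropyl group thus leaves the carbonyl carbon and arrives at the carbon that carries the amino group. C9-C8 rises to a double bond, while C9 keeps its double bond to oxygen, and so C9 ends as the middle carbon of a ketene unit. C8-C1 drops to a single bond. At the transition state the four reacting atoms form a ring of four atoms in either path. C1 now has four different neighbours: the isopropyl carbon, the nitrogen atom, C8 and a hydrogen atom. It is a new stereocentre. Path 1 ends in `C[CH:7](C)[C@H:1](N)[CH:8]=[C:9]=O`, path 2 in `C[CH:7](C)[C@@H:1](N)[CH:8]=[C:9]=O`. The two products have the same atoms and the same bonds, and the drawn structures are mirror images. The two paths are one and the same reaction, and this reaction gives both enantiomers. Any gap between the numbers of the two paths comes only from the shapes of the structures computed, not from the hand drawn.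

What would one expect of the two barriers from the structures alone? The forecaster reasoned that the starting structure is achiral and that migration of C7 to one side of C1 or to the other should give one enantiomer of the product or its mirror image. The forecaster inferred that the two transition structures should then be mirror images as well. It reasoned that a calculation without any chiral surroundings would assign mirror-image geometries the same energy, apart from numerical noise. The forecaster argued that no group in the molecule could set one side of C1 apart from the other, since nothing in the molecule was thought to be chiral at the outset. The two barriers were therefore expected to coincide.

For all energies that follow, the level is ωB97M-V/def2-TZVP//B3LYP-D3(BJ)/def2-SVP in the gas phase and the energies are given in electronic energy, unless something else is named; a barrier is counted from the minimum at the reactant end of the path. On the two barriers, the blind forecast that the two barriers would come out about the same holds: the barrier in electronic energy above the minimum at the reactant end of the path at ωB97M-V/def2-TZVP//B3LYP-D3(BJ)/def2-SVP in the gas phase on path 1, 75.3 kcal/mol, and that on path 2, 75.4 kcal/mol, are about the same. The gap itself can be given separately: the barrier in electronic energy above the minimum at the reactant end of the path at ωB97M-V/def2-TZVP//B3LYP-D3(BJ)/def2-SVP in the gas phase of path 2 and that of path 1 lie 0.1 kcal/mol apart, which counts as about the same. Each barrier comes in a second version as well. Path 1 has a barrier on path 1 of 71.9 kcal/mol in electronic energy above the minimum at the reactant end of the path at B3LYP-D3(BJ)/def2-SVP in the gas phase. Path 2 has a barrier on path 2 of 72.0 kcal/mol in electronic energy above the minimum at the reactant end of the path at B3LYP-D3(BJ)/def2-SVP in the gas phase.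

The next question is where each path ends in energy. For the two ketene products, the reaction energy in electronic energy between the minima at the two ends of the path at ωB97M-V/def2-TZVP//B3LYP-D3(BJ)/def2-SVP in the gas phase on path 1, 14.0 kcal/mol, and that on path 2, 14.1 kcal/mol, are about the same.

There remains the question of how far the bonds have changed at the saddle points. For this, bond orders are Wiberg bond orders in the IAO basis, at B3LYP-D3(BJ)/def2-SVP. As to the position along the path, the transition state is central in both paths. When the individual bonds are set side by side, the two paths are about the same in the mean share of their change in bond order that the two forming and breaking bonds have made, the share of its change in bond order that C7-C1 has made, the share of its change in bond order that C7-C9 has made and the synchronicity, all at the transition state. Path 1 and path 2 lie close together, and since they are the same reaction there is no winner to name.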